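`C[Si](C)(C)[CH:9]=[N+:5]=[N-:2].CO[C:3]#[CH:8]`

Student: I keep reading different numbers for the barrier of one and the same step, so which number is the barrier?

Tutor: Start with the ring of atoms in which the bonds change. It has five members: C9, N5, N2, C8 and C3. Here is the reaction as drawn: `C[Si](C)(C)[CH:9]=[N+:5]=[N-:2].CO[C:3]#[CH:8]>>CO[C:3]1=[CH:8][N:2]=[N:5][C@@H:9]1[Si](C)(C)C`. The step drawn here, read from left to right, is a 1,3-dipolar cycloaddition of a diazo compound to an alkyne.

Now read the two ends of the drawing. C9 carries the trimethylsilyl group and one hydrogen, and C3 carries the methoxy group, while C8 carries a hydrogen. Two bonds form: C9-C3 joins the silyl-bearing carbon to the methoxy-bearing carbon, and N2-C8 joins the terminal nitrogen to the other alkyne carbon. C9-N5 drops to a single bond. C3-C8 is drawn triple on the left and double on the right.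

One saddle point lies between these two ends, and two questions stay open. From which point is the climb counted? And what happens to the number when the method changes while the structures stay put?

We need a convention before any energy makes sense: the level is ωB97M-V/def2-TZVP//B3LYP-D3(BJ)/def2-SVP in the gas phase, the energies are given in electronic energy and a barrier is counted from the separated molecules, unless something else is named. For this step the calculation finds a 15.3 kcal/mol barrier at ωB97M-V/def2-TZVP//B3LYP-D3(BJ)/def2-SVP in the gas phase, in electronic energy, above the separated molecules.

The two partners can also sit together as a complex, and that minimum at the reactant end of the path is a starting point of its own. The same saddle point then has a 19.1 kcal/mol barrier at ωB97M-V/def2-TZVP//B3LYP-D3(BJ)/def2-SVP in the gas phase, in electronic energy, above the complex of the two partners. How far apart do the two zeros lie? Counted from the complex of the two partners the barrier in electronic energy at B3LYP-D3(BJ)/def2-SVP in the gas phase is 6.0 kcal/mol higher than counted from the separated molecules. One caution: in a basis of this size each partner borrows the other's basis functions once the two are close, which lowers the complex and the transition state by a few kcal/mol against the separated molecules (basis-set superposition).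

Now hold the structures still and change the method. What does each level give? Level after level on the same structures (the saddle point and the minima on both sides, from B3LYP-D3(BJ)/def2-SVP), the barrier in electronic energy above the separated molecules in the gas phase reads 11.1 kcal/mol at B3LYP-D3(BJ)/def2-SVP, 17.2 kcal/mol at M06-2X/def2-TZVP, 18.0 kcal/mol at ωB97X-D/def2-TZVP and 15.3 kcal/mol at ωB97M-V/def2-TZVP. Each of two of these can also be read as a shift from the level that produced the geometries. Set against B3LYP-D3(BJ)/def2-SVP, M06-2X/def2-TZVP//B3LYP-D3(BJ)/def2-SVP raises the barrier, counted from the separated molecules, by 6.1 kcal/mol; both barriers are in electronic energy in the gas phase. Set against B3LYP-D3(BJ)/def2-SVP, ωB97X-D/def2-TZVP//B3LYP-D3(BJ)/def2-SVP raises the barrier, counted from the separated molecules, by 6.9 kcal/mol; both barriers are in electronic energy in the gas phase.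

Where does the step lead? The path ends at the closed five-membered ring of the product. The step shows a reaction energy of -59.0 kcal/mol at B3LYP-D3(BJ)/def2-SVP in the gas phase, in electronic energy, between the minima at the two ends of the path. It also shows a reaction energy of -62.1 kcal/mol at ωB97M-V/def2-TZVP//B3LYP-D3(BJ)/def2-SVP in the gas phase, in electronic energy, between the minima at the two ends of the path.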